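`FC(F)(F)[C:4]#[N+:2][O-:8].C[C@H](Br)[CH:7]=[O:3]`

The ring in which the bonds change has five atoms, C4, N2, O8, C7 and O3, and all of them can be read off the drawn step `FC(F)(F)[C:4]#[N+:2][O-:8].C[C@H](Br)[CH:7]=[O:3]>>C[C@H](Br)[C@@H:7]1[O:8][N:2]=[C:4](C(F)(F)F)[O:3]1`. As drawn, from left to right, this step is a 1,3-dipolar cycloaddition of a nitrile oxide to a carbonyl group. On the left of the arrow, C4 carries the trifluoromethyl group and is bonded to N2, and N2 is bonded to O8, with a formal plus charge on N2 and a formal minus charge on O8. The other partner has a carbonyl group, C7 doubly bonded to O3, and C7 stands next to the carbon that bears the bromine. Across the arrow, two bonds form, C4-O3 and O8-C7. O3-C7 drops to a single bond, and C4-N2 is drawn triple on the left and double on the right.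

What does anyone mean, then, by the barrier of this step? From which starting point is it counted? Which level of theory stands behind it, and which surroundings? Each of these has to be known before a height means anything.

A convention comes first: unless something else is named, an energy here is an electronic energy at ωB97M-V/def2-TZVP on geometries from B3LYP-D3(BJ)/def2-SVP in the gas phase, and a barrier is counted from the separated molecules. On those terms the step faces a barrier in electronic energy above the separated molecules at ωB97M-V/def2-TZVP//B3LYP-D3(BJ)/def2-SVP in the gas phase that comes to 14.3 kcal/mol.

Does that settle the matter? The two partners also form a complex at the reactant end of the path, a minimum of its own, and a count can start there. Taken from that complex, the same saddle point carries a barrier in electronic energy above the complex of the two partners at ωB97M-V/def2-TZVP//B3LYP-D3(BJ)/def2-SVP in the gas phase that comes to 18.2 kcal/mol. How wide is the gap between the two zeros, asked at the level that made the geometries? Counted from the complex of the two partners the barrier in electronic energy at B3LYP-D3(BJ)/def2-SVP in the gas phase is 6.4 kcal/mol higher than counted from the separated molecules. The depth of the complex is no sharp number here: in a double-zeta basis close partners borrow each other's basis functions, and that lowers both the complex and the transition state by a few kcal/mol against the separated molecules.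

The next thing to test is the level itself. What happens if the structures stay put and only the energy is evaluated anew? Keeping the structures of the saddle point and of the minima on both sides as B3LYP-D3(BJ)/def2-SVP gave them, the barrier in electronic energy above the separated molecules in the gas phase is 12.0 kcal/mol at B3LYP-D3(BJ)/def2-SVP, 14.8 kcal/mol at B3LYP/6-31G(d), 17.3 kcal/mol at M06-2X/def2-TZVP, 17.7 kcal/mol at ωB97X-D/def2-TZVP and 14.3 kcal/mol at ωB97M-V/def2-TZVP. What does each of the other levels amount to against the one that made the geometries? Take them one by one. For the first of them, in electronic energy in the gas phase, the change from B3LYP-D3(BJ)/def2-SVP to B3LYP/6-31G(d)//B3LYP-D3(BJ)/def2-SVP raises the barrier, counted from the separated molecules, by 2.8 kcal/mol. For the second, in electronic energy in the gas phase, the change from B3LYP-D3(BJ)/def2-SVP to M06-2X/def2-TZVP//B3LYP-D3(BJ)/def2-SVP raises the barrier, counted from the separated molecules, by 5.3 kcal/mol. For the third, in electronic energy in the gas phase, the change from B3LYP-D3(BJ)/def2-SVP to ωB97X-D/def2-TZVP//B3LYP-D3(BJ)/def2-SVP raises the barrier, counted from the separated molecules, by 5.7 kcal/mol.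

The surroundings are still unexamined, and a sceptic asks about them as well. Two solvents, each in two continuum models, answer that question. For the first solvent, going from the gas phase to a conductor-like polarizable continuum model of acetonitrile at B3LYP-D3(BJ)/def2-SVP, in electronic energy, raises the barrier, counted from the separated molecules, by 2.3 kcal/mol, while going from the gas phase to the SMD (solvation model based on density) continuum model of acetonitrile at B3LYP-D3(BJ)/def2-SVP, in electronic energy, raises the barrier, counted from the separated molecules, by 2.1 kcal/mol. For the second, going from the gas phase to a conductor-like polarizable continuum model of toluene at B3LYP-D3(BJ)/def2-SVP, in electronic energy, raises the barrier, counted from the separated molecules, by 1.3 kcal/mol, while going from the gas phase to the SMD (solvation model based on density) continuum model of toluene at B3LYP-D3(BJ)/def2-SVP, in electronic energy, raises the barrier, counted from the separated molecules, by 1.8 kcal/mol.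

Where, finally, does the step lead once the new ring has closed? The calculation finds a reaction energy in electronic energy between the minima at the two ends of the path at B3LYP-D3(BJ)/def2-SVP in the gas phase that comes to -28.0 kcal/mol. The step ends with a reaction energy in electronic energy between the minima at the two ends of the path at ωB97M-V/def2-TZVP//B3LYP-D3(BJ)/def2-SVP in the gas phase that comes to -39.2 kcal/mol.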